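Look at the groups around the reacting atoms in this drawing: `C[C:7]1=[C:8](C2CC2)[C:9](=O)[C:5](=[O:2])[N:1]1C>>C/[C:7]([C:8](C1CC1)=[C:9]=O)=[N:1]\C.[C-:5]#[O+:2]`. As drawn, from left to right, this step is a loss of carbon monoxide from a pyrrole-2,3-dione to an imidoylketene.

The starting dione is a five-membered ring, running N1, C5, C9, C8, C7 and back to N1. N1 carries a methyl group, C7 carries another, and C8 carries a cyclopropyl group. The ring double bond lies between C7 and C8. C5 and C9 are neighbouring carbonyl carbons: C5 bears O2 and is bonded to N1, while C9 bears the other oxygen and is bonded to C8. Two bonds break, N1-C5 and C5-C9, and C5 leaves the ring with O2 attached. That pair is the carbon monoxide, drawn with a triple bond, a formal negative charge on C5 and a formal positive charge on O2. The other product is open-chained. N1-C7 rises to a double bond, giving the imine end of the chain. C8-C7 drops to a single bond. C9-C8 rises to a double bond, giving the ketene end.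

As its zero a barrier has the reactant at its lowest located minimum; all barriers rest on electronic energies from B3LYP-D3(BJ)/def2-SVP; every structure stays as optimised in the gas phase; a solvent model changes the energy alone. This step has a barrier of 50.3 kcal/mol in the gas phase and one of 55.4 kcal/mol in a conductor-like polarizable continuum model of acetonitrile: a change of +5.1 kcal/mol. Among the steps counted for the class, 245 in all, the median shift of the barrier is +5.1 kcal/mol; eight of ten lie between +4.0 kcal/mol and +6.0 kcal/mol; this step belongs to those counted and lies within that span. As for a further step of this class, add 5.1 kcal/mol to the value in the gas phase, and the result estimates that step's barrier in the conductor-like model of acetonitrile; the margin that goes with the estimate is 1.1 kcal/mol (so far does the span reach from its median); the margin tells how well the one medium's barrier can stand in for the other's, nothing on the continuum model's accuracy. Put to this step, the rule gives 50.3 kcal/mol plus 5.1 kcal/mol, or 55.4 kcal/mol: to the tenth the barrier computed in the conductor-like model of acetonitrile; had nothing been added, 5.1 kcal/mol would lie between the two.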